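Let us put the reaction on the board: `c1(SCC(Nc2c(Br)cc(cc2[C@:1]([O-:2])(OC)[NH2+:3]CCC)Br)=O)ccc(Br)cc1.c1cc[c:8]([nH:4]c1)=[O:11]>>[OH:2][C@:1](c1c(NC(=O)CSc2ccc(Br)cc2)c(Br)cc(c1)Br)([NH:3]CCC)OC.[OH:11][c:8]1cccc[n:4]1`. The forecaster thought that the pyridone should act as a shuttle bridging the two charged ends of the substrate. The step is a proton relay by way of 2-pyridone that turns a zwitterionic tetrahedral adduct into the neutral one.

Let us read the drawing. C1 carries O2 with its formal negative charge, a methoxy group, the substituted benzene ring and N3. N3 bears the propyl group, H3 and a formal positive charge. In the pyridone, H4 is bonded to N4, and O11 is the carbonyl oxygen on C8. O2-H4 and H3-O11 form, while N3-H3 and N4-H4 break.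

How high should this step be? The forecaster reasoned that the separated charges on N3 and O2 should be poorly stabilised. It expected their removal to release a large amount of energy. Neutralisation should outweigh the cost of forming the less favoured tautomer. The step should be clearly downhill, with a low transition state. The forecaster judged that the reactant minimum should exist mainly through the contacts holding the molecules in place, and it expected a low barrier.

How should the two protons share the work? The forecaster reasoned that the naked alkoxide O2 should be by far the strongest base present, so H4 should move first. It thought O11 a weak base until N4 had lost its proton, so H3 should hang back at first. With H4 shifted, O11 should pull H3 from N3. The highest point should come as H3 begins to move. N3-H3 should be stretched moderately beyond its normal length, and the H3-O11 contact should be clearly longer than a normal hydroxyl bond, with H3 expected to stay closer to N3.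

Now we turn to the calculation. The source of both energies and geometries is OrbMol v2 (a neural network potential). Counting starts at the path's first minimum, with gas-phase electronic energy, unless noted; in that minimum the molecules form one complex.

The whole step carries a -3.4 kcal/mol reaction energy, from start to end of the path, where the products stay together as one complex. The climb comes out as a barrier of 5.4 kcal/mol. The blind guess of 3.0 kcal/mol for the barrier lay 2.4 kcal/mol too low. The path started from a single starting conformer.

Now we look at the geometry, beginning with H4. The reactant has an N4-H4 length of 1.05 Å in the path's first minimum. The saddle point shows N4-H4 of length 1.34 Å in the transition structure beside O2-H4 at 1.15 Å in the transition structure. In the product we read O2-H4 at 0.99 Å at the end of the path.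

Wiberg bond orders were taken from GFN2-xTB. How far have these bonds changed? The transition state carries N4-H4 with a bond order of 0.37 in the transition state and O2-H4 with a bond order of 0.49. Among the heavy atoms, the same structure has C1-N3 with a bond order of 0.84 and O11-C8 with a bond order of 1.36. For H3 we write N3-H3 with a bond order of 0.64 and H3-O11 with a bond order of 0.24.

That leaves the lengths around H3. On the nitrogen side, the reactant has N3-H3 of length 1.04 Å in the path's first minimum, and the saddle point shows an N3-H3 distance of 1.13 Å at the saddle. The guess of 1.18 Å for N3-H3 turned out 0.05 Å too long. N4-H4 in the transition state, 1.34 Å, is longer than N3-H3, 1.13 Å. On the oxygen side, the product has H3-O11 at 1.00 Å at the end of the path, and the saddle point shows an H3-O11 distance of 1.42 Å in the transition structure. The forecast of 1.38 Å for H3-O11 ended up 0.04 Å too short. The potential approximates ωB97M-V with def2-TZVPD. The energy of the saddle point was lowered by three tenths of a kcal/mol, a correction fitted to DFT on steps of this kind.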